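How high is the barrier of this step, and which of its numbers should I call the barrier?

Let us begin with the drawing: `COC(OC)C(=O)[N:8]=[S@:2](C)[CH2:5][C:6](Cl)=[CH2:7]>>COC(OC)C(=O)[N:8]([CH2:7][C:6](Cl)=[CH2:5])[S:2]C`. On the left, S2 carries a methyl group, the nitrogen N8 and the methylene carbon C5. C5 is bonded to C6, which bears the chlorine and a double bond to the terminal carbon C7. N8 is doubly bonded to S2 and bears the dimethoxyacetyl group. Comparing the two sides, C7-N8 forms and C5-S2 breaks, while C7-C6 drops to a single bond and C6-C5 rises to a double bond.

The step drawn here, read from left to right, is a [2,3] rearrangement of an allyl sulfilimine to an N-allyl sulfenamide.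

From these structures one would expect N8 to be a good internal nucleophile, since the sulfur-nitrogen linkage should be polarized toward it. The forecaster reasoned that the acyl group would drain some of that density into the carbonyl. It reasoned that the chlorine on C6 would slightly disfavor positive character in the migrating allyl unit and nudge the barrier up. The forecaster reasoned that the step should trade a weak sulfur-nitrogen double bond and a weak carbon-sulfur bond for a robust carbon-nitrogen single bond and a sulfur-nitrogen single bond. It expected the nitrogen to end up in a normal tertiary amide and the step to be clearly exothermic.

How high is the climb, then? We need one convention first: unless the sentence names something else, read every energy as electronic energy at ωB97M-V/def2-TZVP on geometries from B3LYP-D3(BJ)/def2-SVP in the gas phase and every barrier as measured from the reactant at its lowest located minimum. The calculation finds a barrier of 16.7 kcal/mol at ωB97M-V/def2-TZVP//B3LYP-D3(BJ)/def2-SVP in the gas phase, in electronic energy, above the reactant at its lowest located minimum. The blind forecast of 22.0 kcal/mol for the barrier in electronic energy above the reactant at its lowest located minimum at ωB97M-V/def2-TZVP//B3LYP-D3(BJ)/def2-SVP in the gas phase came out 5.3 kcal/mol too high.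

That value is one of several for the same saddle point, and each kind of energy has its own reading. Starting from the bare electronic energy, next comes a barrier of 16.0 kcal/mol at ωB97M-V/def2-TZVP//B3LYP-D3(BJ)/def2-SVP in the gas phase, in electronic energy with zero-point energy, above the reactant at its lowest located minimum. The enthalpy of activation is the heat content of the saddle point minus that of the reactant, with zero-point and thermal vibrational energy counted in. For this step the enthalpy reading is a barrier of 15.8 kcal/mol at ωB97M-V/def2-TZVP//B3LYP-D3(BJ)/def2-SVP in the gas phase, in enthalpy, above the reactant at its lowest located minimum. The free energy arrives at a barrier of 16.9 kcal/mol at ωB97M-V/def2-TZVP//B3LYP-D3(BJ)/def2-SVP in the gas phase, in free energy (harmonic, 1 atm), above the reactant at its lowest located minimum. The standard state comes next, with a barrier of 16.9 kcal/mol at ωB97M-V/def2-TZVP//B3LYP-D3(BJ)/def2-SVP in the gas phase, in free energy (harmonic, 1 M), above the reactant at its lowest located minimum. Then the treatment of the low modes brings a barrier of 16.4 kcal/mol at ωB97M-V/def2-TZVP//B3LYP-D3(BJ)/def2-SVP in the gas phase, in free energy (low modes after Grimme, 1 atm), above the reactant at its lowest located minimum. The last entry, at the other standard state, is a barrier of 16.4 kcal/mol at ωB97M-V/def2-TZVP//B3LYP-D3(BJ)/def2-SVP in the gas phase, in free energy (low modes after Grimme, 1 M), above the reactant at its lowest located minimum.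

Where does the count begin? So far every barrier started from the reactant at its lowest located minimum. The path has its own starting point too, which gives a barrier of 16.3 kcal/mol at ωB97M-V/def2-TZVP//B3LYP-D3(BJ)/def2-SVP in the gas phase, in electronic energy, above the minimum at the reactant end of the path.

And where does the step lead? The path closes on a reaction energy of -26.8 kcal/mol at ωB97M-V/def2-TZVP//B3LYP-D3(BJ)/def2-SVP in the gas phase, in electronic energy, between the minima at the two ends of the path. The calculation also reports a reaction energy of -26.2 kcal/mol at ωB97M-V/def2-TZVP//B3LYP-D3(BJ)/def2-SVP in the gas phase, in electronic energy, between the reactant and the product, each at its lowest located minimum. A third figure is a reaction energy of -34.0 kcal/mol at B3LYP-D3(BJ)/def2-SVP in the gas phase, in electronic energy, between the minima at the two ends of the path. The blind forecast of -25.0 kcal/mol for the reaction energy in electronic energy between the reactant and the product, each at its lowest located minimum at ωB97M-V/def2-TZVP//B3LYP-D3(BJ)/def2-SVP in the gas phase came out 1.2 kcal/mol too high, which counts as a hit.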